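`C[N-:8][N+:9]#[C:5]C(F)(F)F.C1CC1[CH:7]=[CH2:6]`

The reacting atoms form a ring of five atoms at the transition state: N8, N9 and C5 of `C[N-:8][N+:9]#[C:5]C(F)(F)F`, plus C6 and C7 of `C1CC1[CH:7]=[CH2:6]`. In the first molecule a methyl group stands on N8, which carries the formal negative charge. N9 carries the formal positive charge and is triply bonded to C5, and C5 bears the trifluoromethyl group. In the second molecule C7 bears the cyclopropyl ring and is doubly bonded to C6, the methylene end. N8 and C5 are the two ends of the three-atom chain, and each must take one carbon of the double bond. There are two ways to pair them.

On the substituted carbon at carbon path, C5-C7 forms and N8-C6 forms, giving `C[N:8]1[CH2:6][C@H:7](C2CC2)[C:5](C(F)(F)F)=[N:9]1`. There the carbon that bears the cyclopropyl ring is bonded to C5. On the substituted carbon at nitrogen path, C5-C6 forms and N8-C7 forms, giving `C[N:8]1[N:9]=[C:5](C(F)(F)F)[CH2:6][C@H:7]1C1CC1`. There the same carbon is bonded to N8. On each path C5-N9 drops to a double bond and C6-C7 drops to a single bond. Each product is a ring of five atoms that keeps the methyl group on N8 and the trifluoromethyl group on C5.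

The fork raises several questions. How far has each transition state come from the separated molecules? Do the two new bonds of a path keep pace with one another? How is charge spread over the reacting atoms on each path? Which pairing comes to the lower barrier, and by how much?

Bond orders are Wiberg bond orders in the IAO basis and charges are IAO charges, at B3LYP-D3(BJ)/def2-SVP. Start with what the two transition states share. The transition state is early in both paths. Set side by side, the two paths are about the same in the mean share of their change in bond order that the two forming bonds have made and the charge on C5, all at the transition state.

The contrast lies elsewhere, and the next thing to ask is how evenly each pair of new bonds has moved. The synchronicity at the transition state of the substituted carbon at carbon path, 0.95, is larger than that at the transition state of the substituted carbon at nitrogen path, 0.60. Which of the two new bonds has come further on the substituted carbon at nitrogen path? At the transition state of the substituted carbon at nitrogen path, C5-C6 is further along than N8-C7.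

The two carbons of the old double bond are the next atoms to look at. C7 bears the cyclopropyl ring on both paths and C6 is the methylene end, and what differs is the partner that each one meets. On the substituted carbon at carbon path the calculation has a charge of -0.12 e on C7 at the transition state of the substituted carbon at carbon path beside a charge of -0.29 e on C6. On the substituted carbon at nitrogen path the optimised structure has a charge of -0.08 e on C7 at the transition state of the substituted carbon at nitrogen path beside a charge of -0.30 e on C6.

How high does each transition state stand above the starting molecules? Energies are given in electronic energy at ωB97M-V/def2-TZVP//B3LYP-D3(BJ)/def2-SVP in the gas phase, unless something else is named, and a barrier is counted from the separated molecules. In the calculation, going from the substituted carbon at carbon path to the substituted carbon at nitrogen path lowers the barrier in electronic energy above the separated molecules at ωB97M-V/def2-TZVP//B3LYP-D3(BJ)/def2-SVP in the gas phase by 1.2 kcal/mol, from 7.7 kcal/mol to 6.5 kcal/mol. The substituted carbon at nitrogen path is favoured over the substituted carbon at carbon path, of the paths computed. The same two structures have a second pair of barrier values: the barrier in electronic energy above the separated molecules at B3LYP-D3(BJ)/def2-SVP in the gas phase on the substituted carbon at nitrogen path, 0.9 kcal/mol, is lower than that on the substituted carbon at carbon path, 2.6 kcal/mol. As for the products, the reaction energy in electronic energy between the separate, relaxed molecules of the two sides at ωB97M-V/def2-TZVP//B3LYP-D3(BJ)/def2-SVP in the gas phase on the substituted carbon at nitrogen path, -75.6 kcal/mol, is lower than that on the substituted carbon at carbon path, -74.0 kcal/mol.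

One atom remains to be compared across the paths. N8 carries the formal negative charge in `C[N-:8][N+:9]#[C:5]C(F)(F)F`, and it bonds to a different carbon on each path. The charge on N8 at the transition state of the substituted carbon at nitrogen path, -0.22 e, is more negative than that at the transition state of the substituted carbon at carbon path, -0.17 e. Does the charge on N8 at the transition state go along with the barrier in this pair?

In this pair the lower barrier in electronic energy above the separated molecules at ωB97M-V/def2-TZVP//B3LYP-D3(BJ)/def2-SVP in the gas phase goes with the more negative charge on N8 at the transition state.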